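A methyl group and a furan ring sit on neighbouring ring carbons of the reactant, and each of these two carbons stands right next to an atom that reacts, as the drawn step makes plain: `C[C:6]1=[C:3](c2ccco2)[CH2:9][CH:2]=[CH:11][CH2:5]1>>C[c:6]1[c:3](-c2ccco2)[cH:9][cH:2][cH:11][cH:5]1.[H][H]`. The step drawn here, read from left to right, is a loss of dihydrogen from a cyclohexa-1,4-diene to an arene.

The reactant is a six-membered carbon ring with two double bonds, C3-C6 and C11-C2, and two methylene carbons between them, C9 and C5. C6 bears the methyl group. C3 bears the furan ring, joined through the furan carbon next to its oxygen. None of the bonds of the furan ring changes in this step. C9 is the methylene carbon next to C3, so one neighbour of C9 bears the furan ring and the other neighbour is the alkene carbon C2. C5 is the methylene carbon next to C6, so one neighbour of C5 bears the methyl group and the other neighbour is the alkene carbon C11. C2 and C11 each carry one hydrogen and no other group. Going round the ring either way, C9 and C5 are three bonds apart.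

Each methylene carbon holds two hydrogens and gives up one of them: H9 comes from C9 and H5 comes from C5. The H9-C9 bond breaks, the C5-H5 bond breaks, and the new H9-H5 bond forms in the same step. So two bonds break and one forms. The remaining hydrogen on C9 and the remaining hydrogen on C5 stay where they are and become ring hydrogens of the arene.

The ring keeps all six of its carbons, and no carbon-carbon bond forms or breaks. C9-C3, C9-C2, C6-C5 and C5-C11, single as drawn in the reactant, gain double-bond character. C3-C6 and C11-C2, double as drawn in the reactant, become ring bonds of the arene, where all six ring bonds are drawn alike. The arene keeps the methyl group on C6 and the furan ring on C3, so it is a benzene ring with these two groups on neighbouring carbons. The other product is dihydrogen, made of H9 and H5.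

Counted from the minimum at the reactant end of the path, the energies are electronic, at B3LYP-D3(BJ)/def2-SVP in the gas phase; how far a bond has come is measured by the share made of its change in Wiberg bond order from end to end of the path. 45.9 kcal/mol up to the saddle point, -1.5 kcal/mol from end to end of the path. At the saddle point H9-H5 measures 1.03 Å (bond order 0.43), H9-C9 measures 1.50 Å (bond order 0.46) and C5-H5 measures 1.51 Å (bond order 0.45). There the three forming and breaking bonds have come 48% of their way on the mean; in its class, 92 steps computed alike, the median is 48% and eight of ten lie between 46% and 48%: this step lies at the upper edge of that span, within a point of its end. These steps split at their median reaction energy, -2.5 kcal/mol: the more downhill half has its saddle points at a median of 47%, the other half at 48%: within a point of each other: in this class the two halves do not part; this step is of the less downhill half. Three classes, computed alike and ordered by their median reaction energies, each with that median and, behind it, the median of how far the bonds have come at its saddle points: a Diels-Alder reaction, 3,898 steps: -35.0 kcal/mol, 35%; a [2+2] cycloaddition of two ketenes to a 4-alkylidene beta-lactone (the diketene type), 251 steps: -30.7 kcal/mol, 33%; this step's class, 92 steps: -2.5 kcal/mol, 48%. In this step's class the bonds have come within 2 points of the class's median in eight of ten or more of the steps: so much to allow for on a next step of the class.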